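Student: What happens along this step, how high is the climb, and what does the transition state look like: `C[CH:2]=[N+:3]=[N-:1].C[C:6](C(=O)C(F)(F)F)=[CH2:4]>>C[C@H:2]1[N:3]=[N:1][C@@:6](C)(C(=O)C(F)(F)F)[CH2:4]1`?

Tutor: Let us start where the forecaster started, with nothing but the two structures in view. The forecaster reasoned that the diazo carbon C2 would be the nucleophilic end of the dipole and that the terminal nitrogen N1 would be its electrophilic end.

As drawn, from left to right, this step is a 1,3-dipolar cycloaddition of a diazo compound to an alkene.

Partner A is `C[CH:2]=[N+:3]=[N-:1]`, which bears N1, C2 and N3, and partner B is `[CH2:4]=[C:6](C)C(=O)C(F)(F)F`, which bears C4 and C6.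

Now read the drawing closely. Partner A has a methyl group on C2. Partner B has a double bond from C6 to the methylene end C4, and C6 also carries a methyl group and a trifluoroacetyl group. Two bonds form, C2-C4 and N1-C6, and the ring that closes has five atoms: C2, N3, N1, C6 and C4.

The forecaster argued that the trifluoroacetyl group would pull electron density out of C4 and leave it the electrophilic end of the alkene. The bond C2-C4 should then run ahead of N1-C6. The forecaster reasoned that the methyl group on C6 would hold N1-C6 back further. The forecaster judged that an acceptor in full conjugation would make the step fairly easy. Neither forming bond should be close to its final length at the transition state, and the forecaster concluded that this point would come early on the path. The forecaster guessed a figure for each of the two forming distances and one for the barrier.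

Now we can turn to the calculation and take the geometry to begin with. The optimised saddle point has a C2-C4 distance of 2.15 Å at the transition state, and the forecast of 2.20 Å for C2-C4 turned out 0.05 Å too long, which counts as a hit. The other forming bond comes out with an N1-C6 distance of 2.56 Å. The forecast of 2.70 Å for N1-C6 turned out 0.14 Å too long, which counts as a hit. For scale, the path ends with a C2-C4 distance of 1.54 Å at the product end of the path and an N1-C6 distance of 1.54 Å.

How far have the bonds come at the saddle point? The bond orders are of Wiberg's kind, in the IAO basis and the charges are IAO charges, at B3LYP-D3(BJ)/def2-SVP. The structure shows C2-C4 with a bond order of 0.39 at the transition state and N1-C6 with a bond order of 0.15. Inside the partners it shows C2-N3 with a bond order of 1.26, C4-C6 with a bond order of 1.49 and N3-N1 with a bond order of 2.36. C2-C4 has made 38% of its change in bond order, and N1-C6 has made 16% of its change in bond order. On average the two forming bonds stand at 27% of their change in bond order. The blind forecast that the transition state would be early holds: this is an early transition state.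

As for the way the bonds move, along the path the bonds change in one stage. The same structure carries a synchronicity of 0.59 at the transition state.

Next come the frontier orbitals of the separate partners. The gap from the HOMO of partner A to the LUMO of partner B at B3LYP-D3(BJ)/def2-SVP, 3.2 eV, is smaller than the gap from the HOMO of partner B to the LUMO of partner A at B3LYP-D3(BJ)/def2-SVP, 6.6 eV. Charge moves between the two molecules as well: partner A has given up 0.23 e of charge at the transition state, and partner B has taken up 0.23 e of charge at the transition state.

That leaves the energy. What follows is electronic energy at ωB97M-V/def2-TZVP on geometries from B3LYP-D3(BJ)/def2-SVP in the gas phase, with each barrier counted from the complex of the two partners, wherever nothing else is named. Bending each molecule into its saddle-point shape comes at a price. The electronic distortion energy of partner A at B3LYP-D3(BJ)/def2-SVP in the gas phase, 11.8 kcal/mol, is larger than that of partner B, 8.1 kcal/mol. Opposite that price stands an electronic interaction energy of -19.3 kcal/mol between the two distorted partners at the transition state at B3LYP-D3(BJ)/def2-SVP in the gas phase. Over the whole step, the calculation gives a reaction energy of -33.2 kcal/mol at ωB97M-V/def2-TZVP//B3LYP-D3(BJ)/def2-SVP in the gas phase, in electronic energy, between the minima at the two ends of the path.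

And how high is the climb itself? The barrier in electronic energy above the complex of the two partners in the gas phase, always with the saddle point and the minima on both sides as optimised at B3LYP-D3(BJ)/def2-SVP, comes to 7.3 kcal/mol at B3LYP-D3(BJ)/def2-SVP, 7.5 kcal/mol at B3LYP-D3(BJ)/def2-TZVP, 10.0 kcal/mol at M06-2X/def2-TZVP, 9.2 kcal/mol at ωB97X-D/def2-SVP and 9.1 kcal/mol at ωB97M-V/def2-TZVP. The blind forecast of 10.0 kcal/mol for the barrier in electronic energy above the complex of the two partners at ωB97M-V/def2-TZVP//B3LYP-D3(BJ)/def2-SVP in the gas phase turned out 0.9 kcal/mol too high, which counts as a hit.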